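The forecaster saw the drawn structures and the list of bonds that change; it saw no number from the calculation. What can such a reader actually take from the drawing? Partner A is `N[C-:5](O)/[NH+:8]=[CH:3]\O`, which bears C3, C5 and N8, and partner B is `[H][H]`, which bears Ha and Hb. In partner A, C5 carries a formal negative charge, an amino group and a hydroxyl group. C5 is joined to N8, which carries a formal positive charge and a double bond to C3, and C3 carries a hydroxyl group. Two new bonds must form, C5-Hb and C3-Ha, and Hb-Ha breaks. The drawing leaves three things open: how high the climb is, how long the changing bonds are at the saddle point, and where along the path that point lies.

The forecaster reasoned that C5 would act as a base and pull on Hb as a proton-like end, and that C3 would accept Ha as a hydride-like end. It reasoned that stretching the strong nonpolar Hb-Ha bond would cost energy. It also reasoned that capture of both hydrogens at once by nearby atoms would ease that cost, and that partner A would start high in energy. The forecaster judged C5 the stronger partner in polarising the hydrogen molecule, so it expected C5-Hb to be the shorter of the two forming bonds at the saddle point. It expected the strong release of energy to pull the saddle point toward the reactant side and the stretched Hb-Ha bond to pull the other way, and it concluded that the transition state would be central.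

Is there one saddle point on the way, or an intermediate? The path runs in one stage, and the optimised structure has a single imaginary frequency of 533i cm-1.

How high is that climb? Energies need a convention, and what follows is electronic energy at ωB97M-V/def2-TZVP on geometries from B3LYP-D3(BJ)/def2-SVP in the gas phase wherever nothing else is named, with each barrier counted from the separated molecules. A preliminary answer is a 12.8 kcal/mol barrier in electronic energy above the separated molecules at B3LYP-D3(BJ)/def2-SVP in the gas phase. The barrier of interest here comes to a 15.9 kcal/mol barrier in electronic energy above the separated molecules at ωB97M-V/def2-TZVP//B3LYP-D3(BJ)/def2-SVP in the gas phase. The blind forecast of 20.0 kcal/mol for the barrier in electronic energy above the separated molecules at ωB97M-V/def2-TZVP//B3LYP-D3(BJ)/def2-SVP in the gas phase was 4.1 kcal/mol too high.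

What is spent on deforming the two partners? The electronic distortion energy of partner B at B3LYP-D3(BJ)/def2-SVP in the gas phase, 5.0 kcal/mol, is smaller than that of partner A, 22.8 kcal/mol. Against these stands an electronic interaction energy of -14.9 kcal/mol between the two distorted partners at the transition state at B3LYP-D3(BJ)/def2-SVP in the gas phase.

Do the frontier orbitals say which way charge runs? The gap from the HOMO of partner B to the LUMO of partner A at B3LYP-D3(BJ)/def2-SVP, 12.0 eV, is larger than the gap from the HOMO of partner A to the LUMO of partner B at B3LYP-D3(BJ)/def2-SVP, 5.4 eV. The charge itself needs a definition: the charges are IAO charges and the bond orders are of Wiberg's kind, in the IAO basis, at B3LYP-D3(BJ)/def2-SVP. Partner A has given up 0.12 e of charge at the transition state, and partner B has taken up 0.12 e of charge at the transition state.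

Now the lengths, beginning with the bond that must break. The path opens with an Hb-Ha distance of 0.77 Å at the reactant end of the path, and the saddle point has an Hb-Ha distance of 0.89 Å at the transition state. How close has Hb come to C5? The product end of the path has a C5-Hb distance of 1.12 Å at the product end of the path, and the saddle point has a C5-Hb distance of 2.01 Å at the transition state. The forecast of 1.35 Å for C5-Hb was 0.66 Å too short. And Ha at C3? The product end of the path has a C3-Ha distance of 1.12 Å at the product end of the path, and the saddle point has a C3-Ha distance of 1.73 Å at the transition state. The forecast of 1.55 Å for C3-Ha was 0.18 Å too short. The forecast that C5-Hb would be the shorter of the two forming bonds does not hold: C3-Ha is the shorter at the saddle point.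

Lengths alone leave one thing unsettled: how far has each bond come? The saddle point shows a bond order of 0.18 for C5-Hb, a bond order of 0.27 for C3-Ha and a bond order of 0.70 for Hb-Ha. As shares of the whole change, C5-Hb stands at 19% of its change in bond order, C3-Ha stands at 26% of its change in bond order, and Hb-Ha stands at 27% of its change in bond order. The three forming and breaking bonds have made 24% of their change in bond order on average. The blind forecast that the transition state would be central does not hold: the saddle point is early.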